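Which bonds does `C[CH:6]=[N+:5]=[N-:4].C[C:8]1=[CH:7]C1>>C[C@@H:6]1[N:5]=[N:4][C@H:7]2C[C@@:8]12C` make and break, beyond the new C6-C8 and N4-C7? As drawn, from left to right, this step is a 1,3-dipolar cycloaddition of a diazo compound to an alkene.

C6-N5 drops to a single bond, and C8-C7 drops to a single bond. The drawing shows no bond lost outright.

What are the two molecules on the left? The diazo compound is a chain of C6, N5 and N4: C6 bears a methyl group and one hydrogen, N5 has the formal positive charge, and N4 has the formal negative charge. The alkene is a three-membered carbon ring with its double bond between C7 and C8. C8 bears a methyl group, C7 bears one hydrogen, and the third ring atom is a methylene.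

What stands on the right? One molecule with no formal charge: a five-membered ring of three carbons and two nitrogens shares the C7-C8 edge with a three-membered carbon ring. The new C6-C8 bond joins two carbons that each bear a methyl group. C6, C7 and C8 are stereocentres as drawn.

Only the level of the energy changes: the geometries are those of B3LYP-D3(BJ)/def2-SVP; the comparison is of electronic energies in the gas phase; each reaction energy is taken between the separate, relaxed molecules of the two sides.

For this step the calculation gives a reaction energy of -58.1 kcal/mol at B3LYP-D3(BJ)/def2-SVP and of -54.3 kcal/mol at B3LYP-D3(BJ)/def2-TZVP; that is a shift of +3.8 kcal/mol.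

Over 719 counted steps of this class, the shift has a median of +4.7 kcal/mol, eight of ten from +3.8 kcal/mol to +6.3 kcal/mol; this step, one of those counted, lies at the lower end of that span.

With a further step of this class in hand, the class's rule gives its reaction energy at B3LYP-D3(BJ)/def2-TZVP as the one at B3LYP-D3(BJ)/def2-SVP plus 4.7 kcal/mol, with a margin of 1.6 kcal/mol, that span's farthest reach from its median; such a margin covers the move from one level to the other and says nothing of the error left at the second.

For this step the rule yields -58.1 kcal/mol plus 4.7 kcal/mol, that is -53.4 kcal/mol; the calculation at B3LYP-D3(BJ)/def2-TZVP has -54.3 kcal/mol, a gap of 0.9 kcal/mol, inside the margin. With the geometries unchanged, a better level, ωB97M-V/def2-TZVP, gives this step a reaction energy of -64.5 kcal/mol.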